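`Cl[C:7]1=[CH:4][CH:1]=[CH:5][CH2:2][CH2:13]1.N#C/[CH:12]=[CH:10]/C#N`

Chlorine sits on C7 of the ring, and C13, one of the two ring methylene carbons, stands directly next to it; the other methylene carbon, C2, is bonded to C13 on one side and to C5 on the other. On the alkene partner, each of the carbons C12 and C10 carries one cyano group, and the two cyano groups stand trans as drawn. The reaction as drawn is `Cl[C:7]1=[CH:4][CH:1]=[CH:5][CH2:2][CH2:13]1.N#C/[CH:12]=[CH:10]/C#N>>Cl[c:7]1[cH:4][cH:1][cH:5][cH:2][cH:13]1.N#C[CH2:12][CH2:10]C#N`.

The ring of `Cl[C:7]1=[CH:4][CH:1]=[CH:5][CH2:2][CH2:13]1` has six carbons and two double bonds, C7-C4 and C1-C5, joined through the single bond C4-C1, so the diene runs from C7 to C5. The remaining ring carbons, C2 and C13, each hold two hydrogens, and the ones that move are here called H2 on C2 and H13 on C13. The other reactant, `N#C/[CH:12]=[CH:10]/C#N`, has one carbon-carbon double bond, flanked by the cyano groups. The two carbon frameworks stay separate in the products. What passes between the partners is hydrogen. The hydrogen H2 passes from C2 to C12, and H13 passes from C13 to C10. Two bonds therefore form, H2-C12 and H13-C10, and two break, H2-C2 and C13-H13, all in the same step.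

The ring ends as the benzene ring of `Cl[c:7]1[cH:4][cH:1][cH:5][cH:2][cH:13]1`, with the chlorine still on C7. C2-C13, C2-C5, C13-C7 and C4-C1 gain double-bond character, while C7-C4 and C1-C5, double as drawn in the reactant, become ring bonds of the product. C12-C10 drops to a single bond, and the alkene partner ends as `N#C[CH2:12][CH2:10]C#N`, with each of C12 and C10 now a methylene carbon bearing one cyano group.

Energies are electronic, at B3LYP-D3(BJ)/def2-SVP; the barrier is counted from the complex of the two partners; each number in a solvent rests on single points at the gas-phase geometries and is set against the gas phase; 0.5 kcal/mol or less counts as about the same. For this step the calculation gives a barrier of 28.2 kcal/mol in the gas phase. For acetonitrile, the conductor-like model lowers the barrier by 3.0 kcal/mol; SMD lowers it by 3.2 kcal/mol. For toluene, the conductor-like model lowers the barrier by 1.6 kcal/mol; SMD lowers it by 1.5 kcal/mol. In the conductor-like model the barrier comes out 1.4 kcal/mol lower in acetonitrile than in toluene. By charge is meant the IAO charge. The named atoms are the ring carbons C7, C4, C1, C5, C2 and C13, the alkene carbons C12 and C10, and the hydrogens H2 and H13; at them H2-C2 and C13-H13 break, H2-C12 and H13-C10 form, and the ring bonds named above and C12-C10 change their bond order. Signs aside, the named atoms bear about as much charge at the transition state as at the reactant end of the path. Of every 100 steps computed alike whose named atoms bear about as much charge, signs aside, at the transition state, acetonitrile in the conductor-like model lowers the barrier in 46, leaves it about the same in 36 and raises it in 18: this step is one of the 46 with the lower barrier; in SMD acetonitrile lowers this step's barrier. This step's gas-phase barrier is better taken from ωB97M-V/def2-TZVP, which on the same geometries gives 36.6 kcal/mol.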